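`FC(F)[CH2:8][OH:6].COc1ccccc1[C:2](C(F)F)=[O:5]`

C8 of the alcohol `FC(F)[CH2:8][OH:6]` carries a difluoromethyl group, the oxygen O6 and the hydrogen H8, and H6 sits on O6. C2 of the ketone `COc1ccccc1[C:2](C(F)F)=[O:5]` carries another difluoromethyl group and an ortho-methoxyphenyl ring, and O5 is its carbonyl oxygen. The reaction as drawn is `FC(F)[CH2:8][OH:6].COc1ccccc1[C:2](C(F)F)=[O:5]>>FC(F)[CH:8]=[O:6].COc1ccccc1[C@@H:2](C(F)F)[OH:5]`. The step drawn here, read from left to right, is an uncatalysed transfer of two hydrogens from an alcohol to a carbonyl group. H8-C2 and H6-O5 form, and H8-C8 and O6-H6 break; C8-O6 rises to a double bond and C2-O5 drops to a single bond.

The forecaster pictured both hydrogens moving at once between the two carbons and the two oxygens. The forecaster reasoned that the difluoromethyl group on the alcohol side would make C8 reluctant to release H8 and that the one on C2 would make that carbon eager to accept it. The forecaster judged the carbonyl fragments produced and consumed to be similar in type, so the step should be close to thermoneutral and the transition state should lie near the midpoint of the path. The forecaster argued that stretching and pyramidalising the carbonyl group with a hydride between two carbons should be costly, and that this cost should set the barrier. The forecaster expected H8-C8 to loosen noticeably before H8-C2 had gained much strength, so the breaking of H8-C8 would lead. The motion of H6 should accompany the motion of H8 smoothly on the same descent, so the path would run in a single stage.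

Now the path. What follows is electronic energy at B3LYP-D3(BJ)/def2-SVP in the gas phase, with each barrier counted from the complex of the two partners, wherever nothing else is named. The bond orders are of Wiberg's kind, in the IAO basis. The atoms to watch on the climb are H8 and H6: once 27% of the stretch of the path in which the bonds change lies behind, the electronic energy at B3LYP-D3(BJ)/def2-SVP in the gas phase has come to 17.6 kcal/mol above the complex of the two partners; H8-C2 measures 1.72 Å (bond order 0.10), H6-O5 measures 1.51 Å (0.15), H8-C8 measures 1.11 Å (0.82), O6-H6 measures 0.99 Å (0.72).

Where does the transition state lie? The transition state comes at 50% of the stretch of the path in which the bonds change. The blind forecast that the transition state would be central holds: early or late is judged here by the bond orders: on average the four forming and breaking bonds have come 51% of their way at the transition state (early under 40%, late over 60%), which makes it central; the place on the way, in per cent of the stretch, is a second measure.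

How high is the transition state? The calculation yields a 37.4 kcal/mol barrier in electronic energy above the complex of the two partners at ωB97M-V/def2-TZVP//B3LYP-D3(BJ)/def2-SVP in the gas phase. The path itself carries a 31.0 kcal/mol barrier in electronic energy above the complex of the two partners at B3LYP-D3(BJ)/def2-SVP in the gas phase. The blind forecast of 42.0 kcal/mol for the barrier in electronic energy above the complex of the two partners at B3LYP-D3(BJ)/def2-SVP in the gas phase came out 11.0 kcal/mol too high.

Do the bonds change together or one after the other? Along the path H6-O5 and H8-C2 change together. The blind forecast that H8-C8 would change before H8-C2 along the path stays open: the calculation does not settle it. At the transition state, H8-C8 and H8-C2 are about equally far along. For the shape of the path, the blind forecast that the path would run in one stage holds: along the path the bonds change in one stage.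

On the descent, C2 and O5 are the atoms to look at: once 96% of the stretch of the path in which the bonds change lies behind, the electronic energy at B3LYP-D3(BJ)/def2-SVP in the gas phase has come to 15.9 kcal/mol above the complex of the two partners; H8-C2 measures 1.11 Å (bond order 0.84), H6-O5 measures 0.98 Å (0.78), H8-C8 measures 1.81 Å (0.07), O6-H6 measures 1.73 Å (0.09). The point at 96% of that stretch is not the path's end: its energy stands 9.7 kcal/mol above the minimum at the product end of the path. The step has a 6.2 kcal/mol reaction energy in electronic energy between the minima at the two ends of the path at B3LYP-D3(BJ)/def2-SVP in the gas phase. At this level and between these minima, the step is more uphill than the forecaster's guess of close to thermoneutral.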